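In `C/[N:4]=[CH:6]/OC[CH2:3][OH:2]` a methyl group sits on N4, which is drawn with a double bond to C6. C6 carries one hydrogen and an ether oxygen, and from that oxygen a methylene group leads on to C3. C3 holds the hydrogen H3 and the hydroxyl oxygen O2, which in turn bears H2. The labelled reactant is `C/[N:4]=[CH:6]/OC[CH2:3][OH:2]` and the labelled product is `C[NH:4][CH2:6]OC[CH:3]=[O:2]`.

Read from one drawing to the other, two hydrogens pass from the alcohol end of the chain to the imine end of the same molecule. The O2-H2 bond breaks and the N4-H2 bond forms. The C3-H3 bond breaks and the C6-H3 bond forms. C3-O2 rises to a double bond, which leaves an aldehyde group at C3, and N4-C6 drops to a single bond, which leaves a secondary amine at N4. At the saddle point the reacting atoms N4, C6, H3, C3, O2 and H2 form a ring of six atoms.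

The saddle point and the minima on both sides of it were optimised at B3LYP-D3(BJ)/def2-SVP in the gas phase, and every other level enters as a single point on those structures. How high is the barrier for this double transfer, and what energy separates the two ends of the path? How does each answer read at the other levels?

A convention comes before the energies: unless something else is named, an energy here is an electronic energy at B3LYP-D3(BJ)/def2-SVP in the gas phase, and a barrier is counted from the minimum at the reactant end of the path. For the step at the level of its own geometries, the calculation finds a 48.1 kcal/mol barrier in electronic energy above the minimum at the reactant end of the path at B3LYP-D3(BJ)/def2-SVP in the gas phase. The accompanying balance between amino aldehyde and imidate alcohol is a 12.0 kcal/mol reaction energy in electronic energy between the minima at the two ends of the path at B3LYP-D3(BJ)/def2-SVP in the gas phase.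

The neighbouring level by name leaves out the dispersion term, and there the computed values are a 49.0 kcal/mol barrier in electronic energy above the minimum at the reactant end of the path at B3LYP/def2-SVP//B3LYP-D3(BJ)/def2-SVP in the gas phase and an 11.8 kcal/mol reaction energy in electronic energy between the minima at the two ends of the path at B3LYP/def2-SVP//B3LYP-D3(BJ)/def2-SVP in the gas phase. On the part of that term, at B3LYP-D3(BJ)/def2-SVP, in electronic energy, the D3(BJ) dispersion term moves the barrier, counted from the minimum at the reactant end of the path, by 0.9 kcal/mol, which counts as about the same.

The remaining level yields a 51.9 kcal/mol barrier in electronic energy above the minimum at the reactant end of the path at ωB97M-V/def2-TZVP//B3LYP-D3(BJ)/def2-SVP in the gas phase. Its balance between the two ends is an 11.1 kcal/mol reaction energy in electronic energy between the minima at the two ends of the path at ωB97M-V/def2-TZVP//B3LYP-D3(BJ)/def2-SVP in the gas phase. As for the shift in the barrier, set against B3LYP-D3(BJ)/def2-SVP, ωB97M-V/def2-TZVP//B3LYP-D3(BJ)/def2-SVP raises the barrier, counted from the minimum at the reactant end of the path, by 3.8 kcal/mol, both in electronic energy in the gas phase.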